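`Cl[C:8]1=[C:7](Oc2ccccc2)[O:3][C:1](=[O:9])[C:6]1=[O:5]>>[O+:9]#[C-:1].Cl[C:8]([C:7](Oc1ccccc1)=[O:3])=[C:6]=[O:5]`

`CC(C)[C:7]1=[C:8](Cl)[C:6](=[O:5])[C:1](=[O:9])[O:3]1>>CC(C)[C:7]([C:8](Cl)=[C:6]=[O:5])=[O:3].[C-:1]#[O+:9]`

Read from left to right, both reactions drawn here are of one class: each is a loss of carbon monoxide from a furan-2,3-dione to an alpha-oxoketene.

Same in both: a five-membered ring of C8, C7, O3, C1 and C6, with O3 as the one ring atom that is no carbon. C7 and C8 share the ring's carbon-carbon double bond, and C8 carries a chlorine. C6 and C1 are neighbouring carbonyl carbons, C6 double-bonded to O5 and C1 to O9. There is one reactant, with no partner, and it gives two products.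

Two bonds break, O3-C1 and C1-C6, in the phenoxy member and the isopropyl member alike. C1 has then lost both its ring bonds and leaves with O9 as carbon monoxide. The ring is open. In what remains, C8-C7 drops to a single bond, O3-C7 rises to a double bond and C6-C8 rises to a double bond; in the departing carbon monoxide, C1-O9 rises to a triple bond.

The one change is the group on C7. In the phenoxy member an oxygen joins C7 to a benzene ring; in the isopropyl member C7 holds a carbon bearing two methyl groups. C7 keeps all its neighbours through the step. It is bonded to O3, one end of a breaking bond, and O3-C7 and C8-C7 both end at it.

Beside carbon monoxide stands an open-chain ketene: O5, C6 and C8 make the ketene unit, C8 keeps its chlorine, and C7 is a carbonyl carbon with O3. In the phenoxy member that carbonyl belongs to an ester, in the isopropyl member to a ketone.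

At 1.0 kcal/mol or less a gap counts as too close to call; the geometries come from the gas phase for both media; the barriers are given in electronic energy, all of them at B3LYP-D3(BJ)/def2-SVP; a barrier means, for both members, the height above the reactant at its lowest located minimum.

In the gas phase, the phenoxy member has a barrier of 21.1 kcal/mol and the isopropyl member one of 30.7 kcal/mol; between the two lies a gap of 9.6 kcal/mol, the phenoxy member being the lower.

The phenoxy member's barrier stands at 24.5 kcal/mol and the isopropyl member's at 34.2 kcal/mol in a conductor-like polarizable continuum model of acetonitrile: the two lie 9.7 kcal/mol apart, and the phenoxy member has the lower barrier.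

The barriers move by +3.4 kcal/mol for the phenoxy member and by +3.5 kcal/mol for the isopropyl member between the gas phase and the conductor-like model of acetonitrile; the isopropyl member's barrier less the phenoxy member's makes a gap of +9.6 kcal/mol before the change and of +9.7 kcal/mol after, a move of 0.1 kcal/mol.

Taking the counted pairs of the class together, 345 pairs of 238 reactions, the same change of medium moves a barrier by 3.0 kcal/mol in the median and a pair's gap by 0.4 kcal/mol, sizes without sign; eight of ten gaps move by 0.9 kcal/mol or less; 196 of the pairs have a gap that is called in the gas phase: in the conductor-like model of acetonitrile the order is kept in 183 of these, turned round in none and too close to call in 13; this pair is one of those counted.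

Should a further pair of this class come up, the gap in the conductor-like model of acetonitrile is estimated as the gap in the gas phase, plus or minus 0.9 kcal/mol in eight cases of ten; against a gap's 0.4 kcal/mol, a barrier's own median move is 3.0 kcal/mol: twice as much or more; the 0.9 kcal/mol comes from the spread of the gaps' moves and says nothing of the error of the continuum model.

For this pair the gap's move is 0.1 kcal/mol: within the 0.9 kcal/mol that covers eight cases of ten; and the order stands: the lower barrier is the phenoxy member's in the gas phase and in the conductor-like model of acetonitrile.

How often such an estimate holds was counted on some computed cases of the class; for further cases it may hold less often.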